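`CS[C:2](=[S:3])[O:5][c:8]1ccccc1>>CS[C:2]([S:3][c:8]1ccccc1)=[O:5]`

`CS[C:2](=[S:3])[O:5][c:8]1ccc(C#N)cc1>>CS[C:2]([S:3][c:8]1ccc(C#N)cc1)=[O:5]`

As drawn, from left to right, either reaction is a 1,3 shift of an aryl group from oxygen to sulfur in O-aryl thiono compounds.

The hydrogen member and the cyano member have the same reacting core. In each starting molecule a central carbon, C2, carries a methylthio group, a double bond to sulfur S3 and a single bond to oxygen O5. O5 is joined to a benzene ring at ring carbon C8. In both members, in the same step, the new C8-S3 bond forms and the C8-O5 bond breaks, which moves the ring from oxygen to sulfur. C2-S3 drops to a single bond and O5-C2 rises to a double bond. The methylthio group stays on C2 throughout.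

The two members differ in one group, on the ring carbon directly across from C8, three ring bonds away. The hydrogen member has a hydrogen on that carbon, and the cyano member has a cyano group there. That carbon gains or loses no bond and has no bond to a reacting atom, so the group stands further off. Each product is an isomer of its starting molecule: C2 carries the methylthio group, a double bond to O5 and a single bond to S3, and S3 is joined to C8. The hydrogen member's product has a phenyl ring on S3, and the cyano member's product keeps its cyano group across from C8.

Electronic energy and the level B3LYP-D3(BJ)/def2-SVP apply to every barrier here; no lower barrier is named where the two lie within 1.0 kcal/mol; the geometries come from the gas phase for both media; either member's barrier starts from the reactant at its lowest located minimum. In the gas phase one finds a barrier of 40.4 kcal/mol for the hydrogen member and of 38.1 kcal/mol for the cyano member; between the two lies a gap of 2.3 kcal/mol, the cyano member being the lower. For the hydrogen member the barrier in a conductor-like polarizable continuum model of toluene is 40.9 kcal/mol, for the cyano member it is 38.2 kcal/mol: the two lie 2.7 kcal/mol apart, and the cyano member has the lower barrier. With the change of medium the hydrogen member's barrier moves by +0.5 kcal/mol and the cyano member's by +0.1 kcal/mol; the cyano member's barrier less the hydrogen member's makes a gap of -2.3 kcal/mol before the change and of -2.7 kcal/mol after, a move of 0.4 kcal/mol. Among 43 counted pairs that 48 reactions of the class form, the same change of medium moves a barrier by 0.1 kcal/mol in the median and a pair's gap by 0.1 kcal/mol, sizes without sign; eight of ten gaps move by 0.2 kcal/mol or less; counted over the 13 pairs whose gap is called in the gas phase: the same order in the conductor-like model of toluene in 13, the other order in none, too close to call in none; this pair is among those counted. With a further pair of the class in view, the estimate of the gap in the conductor-like model of toluene is the gap in the gas phase, to within 0.2 kcal/mol in eight cases of ten; a barrier by itself moves by 0.1 kcal/mol in the median, no further than a gap (0.1 kcal/mol); what is counted is what the change of medium does to a pair's gap, not the error of the continuum model. The gap of this pair moves by 0.4 kcal/mol, which lies beyond the 0.2 kcal/mol that covers eight cases of ten; and the order stands: the lower barrier is the cyano member's in the gas phase and in the conductor-like model of toluene.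

How often such an estimate holds was counted on some computed cases of the class; for further cases it may hold less often.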